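Study notes on one radical step: `N(c1c(oc2c(C)[c:2](OC3CCN(C)CC3)[cH:6][cH:8]c2c1)=O)C(=O)c1ccc(O)cc1.F[C:5](F)F>>c12c([CH:8][C@@H:6]([C:5](F)(F)F)[C:2](OC3CCN(CC3)C)=C2C)cc(c(=O)o1)NC(=O)c1ccc(O)cc1`.

The forecaster thought of a strongly electrophilic radical attacking ring carbon C6 of the coumarin. It reasoned that the alkoxy oxygen beside this carbon would make the position electron-rich. It expected polar charge transfer at the saddle point to suit such a radical. The forecaster also expected the unpaired electron of the adduct to spread from C8 into the fused ring system and the adduct to be well stabilized. It assumed that additions of this radical to arenes would be strongly exothermic and that the electronic part of the barrier would count for less than the free energy terms. The free energy barrier should then be dominated by the entropy lost when two separate molecules combine at the standard state, with vibrational and zero-point terms added. The forecaster inferred that an early and exothermic step should have a transition state resembling the reactants. It expected the forming C6-C5 bond to reach well beyond a normal carbon-carbon single bond and C6 to be only slightly pyramidalized.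

Now the drawing itself. C6 carries one hydrogen in the substrate, and in the product it carries that hydrogen and the trifluoromethyl group. C6-C5 is the one new bond, and no bond breaks as drawn. In the product, C6-C8 turns into a single bond and C2-C6 drops to a single bond. C2 bears the ether oxygen on both sides.

What happens here is an addition of a small carbon radical to a ring carbon of a six-membered aromatic ring.

A note to self for every number below: numbers mean gas-phase free energy (low modes after Grimme, at 298 K and 1 atm), measured from the separate molecules. A neural network potential named OrbMol v2 produced both energies and geometries.

How high is the step? The calculation yields a barrier of 14.1 kcal/mol; the blind guess of 11.0 kcal/mol for the barrier lay 3.1 kcal/mol too low. Overall the step comes with a reaction energy of -8.6 kcal/mol between the separated, relaxed molecules of the two sides. One starting conformer stands behind the barrier.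

Next, the ring bonds around the attacked carbon. The substrate has C6-C8 at 1.38 Å at the reactant end and C2-C6 at 1.40 Å at the path's start. The saddle point has a C6-C8 separation of 1.41 Å at the transition state and C2-C6 at 1.42 Å in the transition state. The optimised adduct has C6-C8 measuring 1.50 Å at the end of the path and C2-C6 at 1.51 Å in the path's last minimum, and its new bond shows a C6-C5 length of 1.54 Å at the product end of the path.

Last item, the new bond at the transition state: the computed structure has C6-C5 of length 2.16 Å at the saddle. The guess of 2.35 Å for C6-C5 was 0.19 Å too long. The potential aims to copy ωB97M-V with def2-TZVPD. A correction fitted to DFT on similar steps raised the energy of the separated reactants by four tenths of a kcal/mol.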